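Which bonds change in the step `CC(C)(C)[C:9](=[CH2:7])[CH-:6][N+:8]#[C:1]C>>CC(C)(C)[C:9]1=[CH:6][N:8]=[C:1](C)[CH2:7]1`, and how does the barrier of this step stand among steps of its class?

The bond to be made is C1-C7. C1-N8 goes from triple to double, C9-C7 drops to a single bond, and C6-C9 rises to a double bond.

The step drawn here, read from left to right, is a 1,5-electrocyclisation of a C-vinyl nitrile ylide.

Read along the reacting chain of the reactant, the five atoms run C7, C9, C6, N8, C1. C7 is a terminal methylene carbon with two hydrogens, and its one heavy neighbour is C9, to which it is doubly bonded. C9 carries a tert-butyl group and is singly bonded to C6. C6 carries one hydrogen and the formal negative charge, and its other neighbour is N8. N8 carries the formal positive charge and is triply bonded to C1. C1 carries a methyl group. The two ends of the chain are C7 and C1, and in the reactant these two atoms have no bond between them. The tert-butyl group stands on the chain's interior, at C9, and the methyl group stands on the end atom C1.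

The product is a neutral isomer of the reactant, with a five-membered ring of C1, C7, C9, C6 and N8, closed by the new C1-C7 bond. The ring holds a carbon-nitrogen double bond at C1 and a carbon-carbon double bond at C9. C1 still bears its methyl group, C9 its tert-butyl group, and C7 is now a ring methylene carbon. No hydrogen changes its place.

The geometries come from B3LYP-D3(BJ)/def2-SVP; the barriers, electronic energies in the gas phase, count from the reactant at its lowest located minimum. This step's barrier reads 13.2 kcal/mol at M06-2X/def2-TZVP and 10.5 kcal/mol at ωB97M-V/def2-TZVP, a move by -2.7 kcal/mol. For that change the class's median is -2.8 kcal/mol over 39 steps computed alike; eight of ten lie between -3.2 kcal/mol and -2.6 kcal/mol; this step lies inside that span. A next step of this class computed alike: its barrier at M06-2X/def2-TZVP plus the class's median, give or take 0.4 kcal/mol, is what to expect at ωB97M-V/def2-TZVP: it held in eight of ten or more of these steps. For this step too the sum came within the allowance: 10.4 kcal/mol, 0.1 kcal/mol from its barrier at ωB97M-V/def2-TZVP; without the median added the miss is 2.7 kcal/mol; this step is one of the 39 steps counted.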